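In `c1ccc([C:8]2=[CH:10][C:7](=[O:5])[C:6](=[O:2])[N:9]2c2ccoc2)cc1>>c1ccc(/[C:8]([CH:10]=[C:7]=[O:5])=[N:9]\c2ccoc2)cc1.[C-:6]#[O+:2]`, which bonds have to be made and broken at N9, C6 and C7?

As drawn, from left to right, this step is a loss of carbon monoxide from a pyrrole-2,3-dione to an imidoylketene.

N9-C6 and C6-C7 break, and no bond between a new pair of atoms forms. The reactant is built on a five-membered ring of N9, C6, C7, C10 and C8. C6 and C7 are neighbouring carbonyl carbons, C6 double-bonded to O2 and C7 double-bonded to O5, while C8 and C10 share the carbon-carbon double bond of the ring. Outside the ring, C8 carries a phenyl group, C10 carries one hydrogen, and N9 carries a furyl ring, bound through a carbon that is not next to the furan oxygen.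

C6 is bonded to N9, C7 and O2. Both of its bonds into the ring break, and C6 leaves with O2 as carbon monoxide. C6-O2 is a triple bond in that molecule, drawn with a negative charge on C6 and a positive charge on O2. The ring opens, and the atoms of the larger product run N9, C8, C10, C7, O5 in one chain. N9-C8 rises to a double bond, which makes N9 an imine nitrogen bonded to C8 and the furyl carbon. C10-C8 drops to a single bond. C7-C10 rises to a double bond. C7 is the ketene carbon, with two double bonds, one to C10 and one to O5.

Every barrier here is an electronic energy at B3LYP-D3(BJ)/def2-SVP; no structure was relaxed in a solvent model: each such model acts on the gas-phase geometries as they are; the zero of every barrier is the reactant at its lowest located minimum.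

This step has a barrier of 45.6 kcal/mol in a conductor-like polarizable continuum model of acetonitrile and one of 47.1 kcal/mol in the SMD (solvation model based on density) continuum model of acetonitrile; the shift with the change of model is +1.5 kcal/mol.

With 245 steps of this class counted, a median shift of +1.6 kcal/mol is found, and a span of +1.3 kcal/mol to +1.9 kcal/mol for eight of ten; this step, itself counted, lies within that span.

As for a further step of this class, the estimate of the barrier in the SMD model of acetonitrile is the value in the conductor-like model of acetonitrile plus 1.6 kcal/mol, the margin being 0.3 kcal/mol (so far does the span reach from its median); the margin is as wide as the shift scatters in the class and says nothing of a model's accuracy.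

With this step's own numbers the rule reads 45.6 kcal/mol plus 1.6 kcal/mol, or 47.2 kcal/mol; in the SMD model of acetonitrile the calculation finds 47.1 kcal/mol; the gap, 0.1 kcal/mol, lies inside the margin; with nothing added the gap would be 1.5 kcal/mol.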